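The methyl member: `C[CH:5]=[N+:2]=[N-:1].CCS(=O)(=O)[C:9]#[N:3]>>CCS(=O)(=O)[C:9]1=[N:3][N:1]=[N:2][C@H:5]1C`. The hydrogen member: `[CH2:5]=[N+:2]=[N-:1].CCS(=O)(=O)[C:9]#[N:3]>>CCS(=O)(=O)[C:9]1=[N:3][N:1]=[N:2][CH2:5]1`.

The pair shown is made of two reactions of a single class: each time, from left to right as drawn, a 1,3-dipolar cycloaddition of a diazo compound to a cyano group.

One swap separates the two: the methyl member has a methyl group on C5 where the hydrogen member has a hydrogen. Left-hand side, both members: a diazo compound, with C5 double-bonded to N2 and N2 double-bonded to N1, formal plus on N2, formal minus on N1; and the cyano partner, with an ethylsulfonyl group on C9 and C9 triple-bonded to N3. Right-hand side, both members: one neutral five-membered ring, running C5, N2, N1, N3, C9 and back to C5. New on the right are C5-C9 and N1-N3, each a single bond as drawn. No pair of atoms bonded on the left ends up unbonded on the right. C5-N2 drops to a single bond, and C9-N3 is triple on the left, double on the right. The formal charges on N2 and N1 are gone. The methyl group sits directly on C5, an atom whose bonds change, on both sides: on the diazo carbon at the left, on a ring carbon at the right, where C5 is drawn as a stereocentre. In the hydrogen member, C5 is a ring methylene on the right.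

The reaction energies compared are electronic ones, for the gas phase; reaction energies are ranked with their signs, the more negative being the lower, and not ranked at 1.0 kcal/mol or less apart; at neither level is a structure relaxed again: reactants and products stand as optimised at B3LYP-D3(BJ)/def2-SVP; right-hand side less left-hand side, taken between the separate, relaxed molecules of the two sides: that is either member's reaction energy.

The reaction energies at B3LYP/def2-SVP are -19.6 kcal/mol (the methyl member) and -17.5 kcal/mol (the hydrogen member); the methyl member's reaction energy is the lower of the two, by 2.1 kcal/mol.

The methyl member has a reaction energy of -26.7 kcal/mol at B3LYP-D3(BJ)/def2-SVP, the hydrogen member one of -22.9 kcal/mol, so that the methyl member lies 3.8 kcal/mol lower.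

Run the hydrogen member's reaction forwards and the methyl member's backwards, on paper: the energy of that exchange is the hydrogen member's reaction energy less the methyl member's.

On going from B3LYP/def2-SVP to B3LYP-D3(BJ)/def2-SVP the reaction energy of the methyl member shifts by -7.1 kcal/mol, the one of the hydrogen member by -5.4 kcal/mol; that takes the difference from +2.1 kcal/mol to +3.8 kcal/mol: a change of 1.7 kcal/mol.

Within the class (50 counted pairs from 40 reactions), a reaction energy shifts by 5.9 kcal/mol in the median, a difference by 1.0 kcal/mol (sizes only); eight in ten differences change by 1.9 kcal/mol at most; of 36 pairs with a lower member at B3LYP/def2-SVP, that member is still the lower at B3LYP-D3(BJ)/def2-SVP in 35, the other one in none, and the call is too close in 1; this pair is one of the pairs counted for the class.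

For one more pair from the class, the difference at B3LYP-D3(BJ)/def2-SVP can be put equal to the one at B3LYP/def2-SVP, a rule that is off by 1.9 kcal/mol or less eight times out of ten; the ranking is kept in 35 of 36 ranked pairs; a difference changes by 1.0 kcal/mol in the median, a reaction energy on its own shifts by 5.9 kcal/mol: at least twice as much; what is measured is the change of level, not the error of either level.

The rule, applied to this pair, misses by 1.7 kcal/mol, within the 1.9 kcal/mol allowed; the methyl member stays the lower member, at B3LYP/def2-SVP and at B3LYP-D3(BJ)/def2-SVP.

How often such an estimate holds was counted on some computed cases of the class; for further cases it may hold less often.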